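The forecaster saw the structures of the two reactants and the bonds that change, and it saw no number of the calculation. The reaction as drawn is `FC(F)(F)c1cc(ccc1Cl)-c1nc(n[nH]1)-c1[c:9](c(cc(Cl)c1)Cl)[O-:5].c1(ccc(F)cc1)[CH2:3][Br:6]>>c1(Cl)c(cc(cc1)-c1[nH]nc(n1)-c1cc(cc([c:9]1[O:5][CH2:3]c1ccc(cc1)F)Cl)Cl)C(F)(F)F.[Br-:6]`. In the substrate, O5 carries the formal negative charge and sits on C9 of a benzene ring. That ring also bears two chlorines and a triazole ring, and the triazole in turn bears an aryl ring with a chlorine and a trifluoromethyl group. In the fluorobenzyl bromide, the methylene carbon C3 bears Br6 and is attached to a ring with a para fluorine. On the product side, O5 is bonded to both C9 and C3, and bromide stands apart as an anion. The drawing shows a displacement of halide from an alkyl halide by an aryloxide.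

The forecaster thought the negative charge was spread into the ring and lowered by the chlorines and the triazole. It reasoned that such an anion would be a much poorer nucleophile than a plain phenoxide. The forecaster expected the adjacent ring to stabilise the transition state through overlap with the orbital at C3. Bromide should be an excellent leaving group. The forecaster concluded that the barrier would lie above that of a more basic oxygen anion. It judged that the benzylic centre and the leaving group would limit that barrier. The forecaster reasoned that a benzylic transition state would have fairly long distances for both O5-C3 and C3-Br6.

Behind energies and structures stands OrbMol v2, a neural network potential. Turning to the energies, counting starts at the partners' complex, in gas-phase electronic energy, except where stated. For this displacement the calculation returns a barrier of 12.0 kcal/mol. The blind guess of 14.0 kcal/mol for the barrier was 2.0 kcal/mol too high. A single initial conformer lies behind the barrier.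

The next question concerns the bonds themselves. Charges and Wiberg bond orders were computed with GFN2-xTB. The saddle point carries a bond order of 0.24 for O5-C3 at the saddle, a bond order of 0.49 for C3-Br6 and a bond order of 1.37 for O5-C9. Between the two partners, the substrate has given up charge at the saddle point, and the fluorobenzyl bromide has taken up charge at the transition state.

Now the distances. For the new carbon-oxygen bond, the optimised geometries have an O5-C3 length of 1.45 Å at the path's product end and O5-C3 at 2.11 Å at the saddle point. The guess of 2.03 Å for O5-C3 was 0.08 Å too short. The carbon-bromine bond appears as C3-Br6 at 1.99 Å at the start of the path and C3-Br6 at 2.50 Å in the transition structure. The guess of 2.33 Å for C3-Br6 ended up 0.17 Å too short. The potential was fitted to ωB97M-V with def2-TZVPD.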